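When `COC(=O)C=[N+]=[N-]` meets `C=C(C)C`, which carbon of the double bond ends up joined to the carbon that carries the ester group, and at what barrier? The labelled structures frame the question. In `COC(=O)[CH:5]=[N+:1]=[N-:8]` the ester group stands on C5, N1 is the middle atom of the chain and N8 is its terminal atom; in `C[C:9](C)=[CH2:3]` C3 is a methylene end and C9 carries two methyl groups. The chain offers C5 and N8 as its two outer atoms, the double bond offers C3 and C9, and the two can be joined in two ways. Either way a ring of five atoms results, made of C5, N1, N8, C3 and C9.

On the substituted carbon at nitrogen path the new bonds are C5-C3 and N8-C9, and the product is `COC(=O)[C@@H:5]1[CH2:3][C:9](C)(C)[N:8]=[N:1]1`, with the two methyl groups on the ring carbon bonded to N8. On the substituted carbon at carbon path the new bonds are C5-C9 and N8-C3, and the product is `COC(=O)[C@@H:5]1[N:1]=[N:8][CH2:3][C:9]1(C)C`, with the two methyl groups on the ring carbon bonded to C5. On both paths C5-N1 drops to a single bond and C3-C9 drops to a single bond. The two products are isomers of one another, differing in which way round the alkene has entered the ring.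

Several points are open. How far have the new bonds come at each transition state, and does either run in front of its partner? How high is each barrier? What, if anything, separates the two transition states?

The geometries come first. Bond orders are Wiberg bond orders in the IAO basis, at B3LYP-D3(BJ)/def2-SVP. Follow the pairing of C5 with C3 to its saddle point, and the optimised structure has 2.23 Å for C5-C3 and 2.21 Å for N8-C9 at the transition state of the substituted carbon at nitrogen path. Does one of these two bonds run in front of the other? C5-C3 and N8-C9 are about equally far along at the transition state of the substituted carbon at nitrogen path.

The pairing of C5 with C9 and of N8 with C3 brings the same four atoms into contact in the opposite sense. Here the saddle point shows 2.28 Å for C5-C9 and 2.13 Å for N8-C3 at the transition state of the substituted carbon at carbon path. And on this path, which of the two has come further? At the transition state of the substituted carbon at carbon path, N8-C3 and C5-C9 are about equally far along.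

Now the heights. The level is ωB97M-V/def2-TZVP//B3LYP-D3(BJ)/def2-SVP in the gas phase and the energies are given in electronic energy, unless something else is named; a barrier is counted from the separated molecules. Both paths begin from the same pair of structures, and in the calculation from the substituted carbon at nitrogen path to the substituted carbon at carbon path the barrier in electronic energy above the separated molecules at ωB97M-V/def2-TZVP//B3LYP-D3(BJ)/def2-SVP in the gas phase goes up by 1.6 kcal/mol, from 20.5 kcal/mol to 22.1 kcal/mol. For the choice between the two pairings, the substituted carbon at nitrogen path is favoured over the substituted carbon at carbon path, of the paths computed.

What separates the two transition states? Where does each stand on the way from the reactants to the product? The transition state is early in both paths. And how have their new bonds shared out the change? The two paths are about the same in the mean share of their change in bond order that the two forming bonds have made and the synchronicity, all at the transition state.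

The atoms joined do differ, and the two products with them. What does the calculation give for the reaction as a whole? The reaction energy in electronic energy between the separate, relaxed molecules of the two sides at ωB97M-V/def2-TZVP//B3LYP-D3(BJ)/def2-SVP in the gas phase on the substituted carbon at nitrogen path, -34.3 kcal/mol, is lower than that on the substituted carbon at carbon path, -30.4 kcal/mol.

Last, how far does the gap between the barriers hang on the level? The barrier in electronic energy above the separated molecules at B3LYP-D3(BJ)/def2-SVP in the gas phase on the substituted carbon at nitrogen path, 16.0 kcal/mol, is lower than that on the substituted carbon at carbon path, 17.1 kcal/mol.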